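Start with the drawing, and keep your eye on the groups around the reacting atoms: `C[Si](C)(C)C/[C:6](=[C:2](\C)[CH3:7])[CH:9]=[O:1]>>C[Si](C)(C)C/[C:6]([C:2](C)=[CH2:7])=[CH:9]/[OH:1]`. The step drawn here, read from left to right, is a [1,5] sigmatropic shift of hydrogen from a methyl group, cis to the carbonyl group, to the oxygen of an enone or enal, giving a dienol. What do you find on the left? The molecule `C[C:2]([CH3:7])=[C:6]([CH:9]=[O:1])C[Si](C)(C)C` is an aldehyde: C9 carries one hydrogen, is doubly bonded to O1 and is joined to C6. Besides its double bond to C2, C6 bears a trimethylsilylmethyl group. What sits on C2? You see two methyl groups, and one of them, C7, holds the hydrogen H7. And on the right? The molecule `[CH2:7]=[C:2](C)/[C:6](=[CH:9]\[OH:1])C[Si](C)(C)C` is a dienol: O1 is now a hydroxyl oxygen on C9, C9 is doubly bonded to C6, and C2 carries C7 as a methylene end. Which bonds are new, and which are gone? H7-O1 forms and H7-C7 breaks, as H7 passes from C7 to O1. Now look at the heavy-atom skeleton. C7-C2 rises to a double bond, and C6-C9 rises to a double bond. C2-C6 drops to a single bond, and C9-O1 drops to a single bond. One set of geometries, optimised at B3LYP-D3(BJ)/def2-SVP, serves both levels; each reaction energy is taken between the reactant and the product, each at its lowest located minimum; the comparison is of electronic energies in the gas phase. For this step the calculation gives a reaction energy of 7.4 kcal/mol at M06-2X/def2-TZVP and of 8.9 kcal/mol at ωB97M-V/def2-TZVP, a shift of +1.5 kcal/mol. In this class, with 153 steps counted, shifts run from +1.5 kcal/mol to +2.0 kcal/mol in eight cases of ten, with a median of +1.8 kcal/mol; among those counted, this step lies at the lower end of that span. As to a further step of the class, add 1.8 kcal/mol to the value at M06-2X/def2-TZVP, and the result estimates that step's reaction energy at ωB97M-V/def2-TZVP, allowing 0.3 kcal/mol, that span's farthest reach from its median; that margin is on the change of level alone. On this step: 7.4 kcal/mol plus 1.8 kcal/mol gives 9.2 kcal/mol, against 8.9 kcal/mol at ωB97M-V/def2-TZVP; the two values lie 0.3 kcal/mol apart, inside the margin.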